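`CO[Si](OC)(OC)/[CH:8]=[CH:1]/[O:9][CH2:4][CH:6]=[CH2:5]`

Take the ring of six atoms in which the bonds change: C8, C1, O9, C4, C6 and C5. Five links join these atoms in the starting ether, and the sixth link, C8-C5, has yet to exist. As someone who makes molecules, I start by reading the drawing, so here is the step with its labels: `CO[Si](OC)(OC)/[CH:8]=[CH:1]/[O:9][CH2:4][CH:6]=[CH2:5]>>CO[Si](OC)(OC)[C@H:8]([CH2:5][CH:6]=[CH2:4])[CH:1]=[O:9]`. As drawn, from left to right, this step is a Claisen-type [3,3]-sigmatropic rearrangement of an allyl vinyl or allyl aryl ether, sulfide or amine.

On the left, C8 is double-bonded to C1, and C8 also carries the silicon with its three methoxy groups. C1 holds O9, O9 holds C4, C4 holds C6, and C6 is double-bonded to C5, the terminal carbon of the allyl part. On the right, C8-C5 is a new bond and O9-C4 is lost. C1-O9 rises to a double bond, which gives an aldehyde group at C1. C4-C6 rises to a double bond as well, while C8-C1 and C6-C5 each drop to a single bond. C8 ends up with four different groups: hydrogen, silicon, C1 and C5. The silicon stays on C8 throughout, and its three methoxy groups take no part in the drawn change.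

That is what the drawing gives. The rest has to come from the calculation. The setting, unless another is named: electronic energy, B3LYP-D3(BJ)/def2-SVP, the gas phase, with a barrier measured from the minimum at the reactant end of the path. In the numbers below, the bond orders are of Wiberg's kind, in the IAO basis and the charges are IAO charges.

Look at the pair that has to join, C8 and C5, and the pair that has to part, O9 and C4, near the start of the stretch. At 3% of the stretch of the path in which the bonds change, the electronic energy at B3LYP-D3(BJ)/def2-SVP in the gas phase is 15.4 kcal/mol above the minimum at the reactant end of the path, with C8-C5 at 2.67 Å (bond order 0.05), O9-C4 at 1.49 Å (0.87).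

Where does the transition state lie? The transition state comes at 39% of the stretch of the path in which the bonds change.

How high does it stand? The calculation gives a 28.0 kcal/mol barrier in electronic energy above the minimum at the reactant end of the path at B3LYP-D3(BJ)/def2-SVP in the gas phase. Beside it stands a 33.5 kcal/mol barrier in electronic energy above the minimum at the reactant end of the path at ωB97M-V/def2-TZVP//B3LYP-D3(BJ)/def2-SVP in the gas phase.

Is this transition state early, central or late? Early or late is judged here by the bond orders: on average the two forming and breaking bonds have come 43% of their way at the transition state (early under 40%, late over 60%), which makes it central; the place on the way, in per cent of the stretch, is a second measure.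

At the saddle point the six reacting atoms form a chair: they lie roughly as in the chair form of cyclohexane, not as in its boat form. The path has a single stage.

Now return to C8-C5 and O9-C4, this time on the product side of the saddle point. At 75% of the stretch of the path in which the bonds change, the electronic energy at B3LYP-D3(BJ)/def2-SVP in the gas phase is 14.7 kcal/mol above the minimum at the reactant end of the path, with C8-C5 at 1.93 Å (bond order 0.74), O9-C4 at 2.32 Å (0.09). The path goes on beyond the point at 75% of that stretch: the energy there is still 31.1 kcal/mol above the minimum at the product end of the path. The step as a whole has a reaction energy of -16.4 kcal/mol in electronic energy between the minima at the two ends of the path at B3LYP-D3(BJ)/def2-SVP in the gas phase.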